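Start with the groups on the reacting atoms, in the reaction as drawn: `CC(=O)[N-:2]/[N+:4](C)=[N:3]/C.COC(=O)O[CH:8]=[CH2:5]>>COC(=O)O[C@H:8]1[N:3](C)[N:4](C)[N:2](C(C)=O)[CH2:5]1`. The step drawn here, read from left to right, is a 1,3-dipolar cycloaddition of an azimine to an alkene. The azimine `C/[N:3]=[N+:4](\C)[N-:2]C(C)=O` is an open chain of three nitrogens. N2, at one end, carries the acetyl group and the formal negative charge. N4, in the middle, carries a methyl group and the formal positive charge. N3, at the other end, carries a methyl group and is joined to N4 by a double bond. The alkene `[CH2:5]=[CH:8]OC(=O)OC` has two different ends. C8 holds one hydrogen and the oxygen of the methoxycarbonyloxy group, while C5 is a methylene end with two hydrogens. The ends of the nitrogen chain bond to the ends of the alkene, with two new bonds: N3-C8 forms at the oxygen-bearing carbon, and N2-C5 forms at the methylene end. N3-N4 drops to a single bond, and C8-C5 drops to a single bond. New in the product `COC(=O)O[C@@H:8]1[CH2:5][N:2](C(C)=O)[N:4](C)[N:3]1C` is a five-membered ring of three nitrogens and two carbons, with no formal charges: N2 now bears C5 beside its acetyl group, N3 bears C8 beside its methyl group, and C8 is a stereocentre bearing the methoxycarbonyloxy group. The two barriers are taken from the separated molecules; one level serves throughout, B3LYP-D3(BJ)/def2-SVP in the gas phase, for geometries and harmonic frequencies too; in this class two molecules meet at the saddle point. This step's numbers are for its endo transition state. At absolute zero the vibrations still hold energy, the zero-point energy; its change up to the saddle point corrects the electronic barrier. +1.9 kcal/mol: that is the correction of this step, whose barrier is 7.0 kcal/mol in electronic energy and 8.9 kcal/mol with zero-point energy. +1.6 kcal/mol is the median correction over 198 of the class's steps, and +1.2 kcal/mol to +2.0 kcal/mol holds four in five of them; the step told here lies inside that range. The rule to carry over: electronic barrier plus 1.6 kcal/mol gives the barrier with zero-point energy, within 0.4 kcal/mol for at least four in five counted steps. Here: 8.6 kcal/mol by the sum, 8.9 kcal/mol by the calculation: 0.3 kcal/mol apart, inside the margin. This step's electronic barrier is better taken from ωB97M-V/def2-TZVP, which on the same geometries gives 16.6 kcal/mol.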